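`F[C:7][F:9].COC(=O)OC(C)(C)[C:1]#[CH:2]>>COC(=O)OC(C)(C)[C:1]1=[CH:2][C:7]1(F)[F:9]`

`[F:9][C:7][F:6].CC(C)(c1cccc(F)c1)[C:1]#[CH:2]>>CC(C)(c1cccc(F)c1)[C:1]1=[CH:2][C:7]1([F:9])[F:6]`

Taken from left to right as drawn, each of the two reactions is an addition of a singlet carbene to an alkyne (a cyclopropene forms).

Same in the methoxycarbonyloxy member and the 3-fluorophenyl member: the left-hand side is two separate molecules. One is the carbene, C7 carrying two fluorines and nothing else. The other is a terminal alkyne, with C2 as the end carbon carrying hydrogen and C1 as the inner carbon, bonded to a carbon that carries two methyl groups. The right-hand side of each member is one molecule, a cyclopropene with a three-membered ring. Reading the atoms: C7-C2 and C7-C1 are the new bonds on the right-hand side, and C7 closes the ring with C1 and C2. C2-C1 is drawn triple on the left and double on the right. In the drawing, no bond between two atoms is gone, in either member. The one thing swapped is the fourth substituent on the carbon next to C1. In the methoxycarbonyloxy member that is the methoxycarbonyloxy group, attached through an oxygen; in the 3-fluorophenyl member it is the 3-fluorophenyl ring, attached through a ring carbon. Two bonds separate that group from C1, on the left-hand side and on the right-hand side alike, and it stands on none of the atoms whose bonds change.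

Either member's reaction energy is a difference between the separate, relaxed molecules of the two sides: right-hand side less left-hand side; reaction energies are ranked with their signs, the more negative being the lower, and not ranked at 1.0 kcal/mol or less apart; structures are not part of the comparison: reactants and products are those optimised at B3LYP-D3(BJ)/def2-SVP for both levels; the reaction energies compared are electronic ones, for the gas phase.

Taken at B3LYP-D3(BJ)/def2-SVP, the reaction energy is -59.1 kcal/mol in the methoxycarbonyloxy member's case and -57.8 kcal/mol in the 3-fluorophenyl member's: a difference of 1.3 kcal/mol, and the methoxycarbonyloxy member lies lower.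

At B3LYP-D3(BJ)/def2-TZVP the reaction energy of the methoxycarbonyloxy member is -50.8 kcal/mol and that of the 3-fluorophenyl member -50.2 kcal/mol; the two differ by 0.6 kcal/mol: too close to call.

The difference, the 3-fluorophenyl member's reaction energy less the methoxycarbonyloxy member's, is what a formal exchange would cost or give: the 3-fluorophenyl member's reaction forwards together with the methoxycarbonyloxy member's backwards.

The step from B3LYP-D3(BJ)/def2-SVP to B3LYP-D3(BJ)/def2-TZVP changes the reaction energy of the methoxycarbonyloxy member by +8.3 kcal/mol and that of the 3-fluorophenyl member by +7.6 kcal/mol; the difference reads +1.3 kcal/mol at B3LYP-D3(BJ)/def2-SVP and +0.6 kcal/mol at B3LYP-D3(BJ)/def2-TZVP and so changes by 0.7 kcal/mol.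

For 249 counted pairs from 147 reactions of the class, 0.4 kcal/mol is the median size of a difference's change, 8.6 kcal/mol that of a reaction energy's shift; in eight pairs out of ten the change is 1.0 kcal/mol or less; a lower member can be named at B3LYP-D3(BJ)/def2-SVP in 101 pairs: at B3LYP-D3(BJ)/def2-TZVP the same member is lower in 60, the other in none, and the call is too close in 41; this pair is one of the pairs counted for the class.

If a further pair from the class is to be judged, no correction is applied: the difference at B3LYP-D3(BJ)/def2-SVP is taken over at B3LYP-D3(BJ)/def2-TZVP, and eight times out of ten that misses by 1.0 kcal/mol or less; of the 101 ranked pairs the ranking survives in 60; a difference changes by 0.4 kcal/mol in the median, a reaction energy on its own shifts by 8.6 kcal/mol: at least twice as much; the accuracy of either level is not what these counts test.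

Carried over unchanged, this pair's difference would be off by 0.7 kcal/mol, within the 1.0 kcal/mol allowed; at B3LYP-D3(BJ)/def2-SVP the lower reaction energy belongs to the methoxycarbonyloxy member; at B3LYP-D3(BJ)/def2-TZVP the call is too close.

How often such an estimate holds was counted on some computed cases of the class; for further cases it may hold less often.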